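Question: when the two molecules of `C/[N:1]=[N+:5](\C)[N-:7]C(=O)C(F)(F)F.C1CC1[C:6]#[CH:4]>>C[N:1]1[N:5](C)[N:7](C(=O)C(F)(F)F)[CH:4]=[C:6]1C1CC1` react, which bonds change, how far have they come at the transition state, and how high is the barrier?

The forecaster reasoned that the two alkyne carbons would be unlike. It expected the unsubstituted C4 to be the open end of the alkyne. The forecaster reasoned that the cyclopropyl group on C6 would shield that carbon.

As drawn, from left to right, this step is a 1,3-dipolar cycloaddition of an azimine to an alkyne.

Partner A is `C/[N:1]=[N+:5](\C)[N-:7]C(=O)C(F)(F)F`, which bears N1, N5 and N7, and partner B is `[CH:4]#[C:6]C1CC1`, which bears C4 and C6.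

Read off the drawing, N1-C6 forms between the methyl-bearing end of the nitrogen chain and the carbon with the cyclopropyl group. N7-C4 forms between the end with the trifluoroacetyl group and the terminal carbon. N1-N5 drops to a single bond, and the carbon-carbon triple bond is drawn as a double bond in the product. The product as drawn holds a five-membered ring of three nitrogens and two carbons.

The forecaster concluded that N7-C4 at the open carbon should run somewhat ahead and that N1-C6 should be the longer bond at the transition state. The forecaster judged the three-nitrogen chain reactive, since its nitrogen-nitrogen pi system should be weak and should lose little on bending toward the alkyne. It expected the trifluoroacetyl group to lower the empty orbital of the chain, so that the alkyne could interact with it. The forecaster reasoned that both features should ease the climb from the complex of the two molecules. It also reasoned that the transition state would sit in the middle of the path, with both new bonds still beyond their final lengths and bending already needed at the alkyne carbons.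

Now the geometry. The optimised saddle point has an N1-C6 distance of 2.15 Å at the transition state. The forecast of 2.30 Å for N1-C6 was 0.15 Å too long, which counts as a hit. At the terminal carbon the same structure has an N7-C4 distance of 2.16 Å. The forecast of 2.15 Å for N7-C4 was 0.01 Å too short, which counts as a hit. The path ends with an N1-C6 distance of 1.39 Å at the product end of the path and an N7-C4 distance of 1.43 Å.

How far have the bonds come? The bond orders are of Wiberg's kind, in the IAO basis, at B3LYP-D3(BJ)/def2-SVP. The saddle point carries N1-C6 with a bond order of 0.34 at the transition state and N7-C4 with a bond order of 0.31. The two drawn multiple bonds stand at N1-N5 with a bond order of 1.36 and C6-C4 with a bond order of 2.44. Along the path the bonds change in one stage, and along the path N1-C6 and N7-C4 change together. On average the two forming bonds stand at 30% of their change in bond order at the transition state. The blind forecast that the transition state would be central does not hold: the transition state is early.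

Next come the orbitals of the two partners, where the gap from the HOMO of partner A to the LUMO of partner B at B3LYP-D3(BJ)/def2-SVP, 7.8 eV, is larger than the gap from the HOMO of partner B to the LUMO of partner A at B3LYP-D3(BJ)/def2-SVP, 4.3 eV.

The energies remain. The level is ωB97M-V/def2-TZVP//B3LYP-D3(BJ)/def2-SVP in the gas phase and the energies are given in electronic energy, unless something else is named; a barrier is counted from the complex of the two partners. The electronic distortion energy of partner A at B3LYP-D3(BJ)/def2-SVP in the gas phase, 10.9 kcal/mol, and that of partner B, 11.3 kcal/mol, are about the same. Against these costs the calculation sets an electronic interaction energy of -15.8 kcal/mol between the two distorted partners at the transition state at B3LYP-D3(BJ)/def2-SVP in the gas phase. Over the path from one minimum to the other it gives a reaction energy of -45.9 kcal/mol in electronic energy between the minima at the two ends of the path at ωB97M-V/def2-TZVP//B3LYP-D3(BJ)/def2-SVP in the gas phase.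

For the height of the climb, keeping the structures of the saddle point and of the minima on both sides as B3LYP-D3(BJ)/def2-SVP gave them, the barrier in electronic energy above the complex of the two partners in the gas phase is 18.3 kcal/mol at B3LYP-D3(BJ)/def2-SVP, 19.9 kcal/mol at B3LYP-D3(BJ)/def2-TZVP, 21.9 kcal/mol at M06-2X/6-311+G(d,p), 20.9 kcal/mol at ωB97X-D/def2-SVP and 21.5 kcal/mol at ωB97M-V/def2-TZVP. The blind forecast of 16.0 kcal/mol for the barrier in electronic energy above the complex of the two partners at ωB97M-V/def2-TZVP//B3LYP-D3(BJ)/def2-SVP in the gas phase was 5.5 kcal/mol too low.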